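A: Here is the first look at the structures: `COC(=O)c1ccccc1-[c:3]1[n:4][n:8][n:2](C)[n:9]1>>COC(=O)c1ccccc1[C:3]#[N+:9][N-:2]C.[N:4]#[N:8]`. The forecaster judged the ring to be a stable one, and it expected the loss of dinitrogen to demand strong heat.

B: Before we follow that, what exactly is drawn?

A: The step drawn here, read from left to right, is a loss of dinitrogen from a 2,5-disubstituted tetrazole to a nitrile imine. The ring has five atoms: C3, N4, N8, N2 and N9. A methyl group stands on N2. C3 carries a benzene ring, and the position next to that attachment bears a methyl ester group. C3-N4 and N2-N8 break. N4 and N8 leave as dinitrogen, while C3, N9 and N2 stay behind as a chain with the aryl group at one end and the methyl group at the other. In that chain N9 has a formal plus charge and N2 a formal minus charge.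

B: What did the forecaster make of the groups?

A: It reasoned that the aryl group on C3 would lower the barrier by conjugation. It expected the ortho ester group to raise the barrier only slightly. The forecaster concluded that the stable ring should still outweigh these groups in setting the barrier.

B: And where should the saddle point lie along the path?

A: The forecaster reasoned that the ring would give up stabilisation and that the step would cost energy overall. It concluded that the transition state would be late.

B: What should that mean for the two ring bonds?

A: The forecaster expected both of them to be well stretched beyond their ring values. It judged the carbon-nitrogen bond to be the weaker and more polarizable of the two (a mistake as to strength, since the nitrogen-nitrogen bond is normally the weaker), and so it expected C3-N4 to be the longer one at the saddle point.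

B: Then let us go to the calculation. What are the starting distances?

A: The optimised reactant has a C3-N4 distance of 1.36 Å at the reactant end of the path and an N2-N8 distance of 1.33 Å.

B: And the saddle point itself?

A: It is a true saddle, with a single imaginary frequency of 435i cm-1. In that motion, of the stretching of the two breaking bonds in the imaginary mode, C3-N4 makes up 80%. The optimised structure has a C3-N4 distance of 1.80 Å at the transition state. The forecast of 2.15 Å for C3-N4 is 0.35 Å longer than the calculated value.

B: The other ring bond?

A: Here the saddle point shows an N2-N8 distance of 2.12 Å. As for that distance, The forecast of 1.95 Å for N2-N8 is 0.17 Å shorter than the calculated value. The guess that C3-N4 would be the longer of the two at the saddle point does not hold.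

B: Distances are one measure. What about the bonding at that point?

A: Bond orders are Wiberg bond orders in the IAO basis and charges are IAO charges, at B3LYP-D3(BJ)/def2-SVP. The saddle point carries C3-N4 with a bond order of 0.54 at the transition state and N2-N8 with a bond order of 0.35. The bond order of N2-N8 at the transition state, 0.35, is smaller than that of C3-N4, 0.54. Alongside these stand N8-N4 with a bond order of 2.49 at the transition state and C3-N9 with a bond order of 1.84.

B: Do the ring atoms show anything in their charges?

A: Compare the two ends of the comparison atom by atom. The methyl-bearing nitrogen has 0.15 e on N2 at the reactant end of the path and -0.16 e on N2 at the transition state. The aryl-bearing carbon has 0.17 e on C3 at the reactant end of the path and 0.10 e on C3 at the transition state. One atom of the departing pair has -0.21 e on N4 at the reactant end of the path and -0.07 e on N4 at the transition state.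

B: How far have the breaking bonds come?

A: C3-N4 has made 60% of its change in bond order, and N2-N8 has made 73% of its change in bond order. On average the two breaking bonds stand at 67% of their change in bond order. The saddle point also has a synchronicity of 0.90 at the transition state. Along the path the bonds change in one stage. Now its place on the path: the blind forecast that the transition state would be late holds: the saddle point is late.

B: That leaves the energies. What is the footing for them?

A: Energies are given in enthalpy at ωB97M-V/def2-TZVP//B3LYP-D3(BJ)/def2-SVP in the gas phase, unless something else is named, and a barrier is counted from the reactant at its lowest located minimum. For the whole step the calculation gives a reaction energy in enthalpy between the separate, relaxed molecules of the two sides at ωB97M-V/def2-TZVP//B3LYP-D3(BJ)/def2-SVP in the gas phase that comes to 21.4 kcal/mol.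

B: What does a continuum around the molecule do to the climb?

A: Two cases will do. Going from the gas phase to the SMD (solvation model based on density) continuum model of toluene at B3LYP-D3(BJ)/def2-SVP, in electronic energy, raises the barrier, counted from the reactant at its lowest located minimum, by 2.8 kcal/mol. Going from the gas phase to the SMD (solvation model based on density) continuum model of acetonitrile at B3LYP-D3(BJ)/def2-SVP, in electronic energy, raises the barrier, counted from the reactant at its lowest located minimum, by 4.9 kcal/mol.

B: And the height of the climb itself, across the functionals?

A: The barrier in enthalpy above the reactant at its lowest located minimum in the gas phase, always with the saddle point and the minima on both sides as optimised at B3LYP-D3(BJ)/def2-SVP, comes to 40.1 kcal/mol at B3LYP-D3(BJ)/def2-SVP, 38.5 kcal/mol at B3LYP/6-31G(d), 47.2 kcal/mol at M06-2X/6-311+G(d,p), 48.6 kcal/mol at PBE0-D3(BJ)/def2-SVP and 48.7 kcal/mol at ωB97M-V/def2-TZVP. The blind forecast of 43.0 kcal/mol for the barrier in enthalpy above the reactant at its lowest located minimum at ωB97M-V/def2-TZVP//B3LYP-D3(BJ)/def2-SVP in the gas phase lies 5.7 kcal/mol under the calculated value.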